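Begin with what is drawn: `C[CH2:8][OH:1].C[C:2](C)=[N:3]c1ccncc1>>C[CH:8]=[O:1].C[CH:2](C)[NH:3]c1ccncc1`. Ethanol stands on the left beside an imine, and C2 of that imine carries two methyl groups. H8 sits on C8, and H1 sits on O1. What has to happen? H8-C2 forms and H1-N3 forms, while H8-C8 breaks and O1-H1 breaks. C8-O1 rises to a double bond, and C2-N3 drops to a single bond.

What do you change? Just the group on N3, an atom that gains a bond. One member carries the 4-pyridyl ring, joined to N3 through a ring carbon. The other imine, `COC[N:3]=[C:2](C)C`, carries the methoxymethyl group, joined to N3 through its methylene carbon.

What might you guess from these structures alone? The forecaster reasoned that hydride delivery to C2 would carry the barrier. It expected the 4-pyridyl ring to pull density out of the carbon-nitrogen double bond and make C2 a better hydride acceptor. It expected the ring to spread the charge building on N3 as well. It thought the methoxymethyl group would give a weak inductive pull and leave that charge concentrated on N3. The forecaster concluded that the 4-pyridyl member would have the lower barrier, and it guessed a size for the gap.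

For the energies, the level is ωB97M-V/def2-TZVP//B3LYP-D3(BJ)/def2-SVP in the gas phase, the energies are given in electronic energy and a barrier is counted from the separated molecules, unless something else is named. On the order of the two members, the blind forecast that the 4-pyridyl member would have the lower barrier does not hold: the barrier in electronic energy above the separated molecules at ωB97M-V/def2-TZVP//B3LYP-D3(BJ)/def2-SVP in the gas phase for the methoxymethyl member, 27.0 kcal/mol, is lower than that for the 4-pyridyl member, 29.8 kcal/mol. The blind forecast of 3.0 kcal/mol for the gap by which the 4-pyridyl member would lie below the other, both barriers taken in electronic energy above the separated molecules at ωB97M-V/def2-TZVP//B3LYP-D3(BJ)/def2-SVP in the gas phase, came out 5.8 kcal/mol too large. Stated as one difference, the barrier in electronic energy above the separated molecules at ωB97M-V/def2-TZVP//B3LYP-D3(BJ)/def2-SVP in the gas phase of the methoxymethyl member lies 2.8 kcal/mol below that of the 4-pyridyl member.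

Now go to the saddle points. The charges are IAO charges and the bond orders are of Wiberg's kind, in the IAO basis, at B3LYP-D3(BJ)/def2-SVP. Start at N3, where the group sits: what charge do you find there? The charge on N3 at the transition state of the 4-pyridyl member, -0.28 e, is more positive than that at the transition state of the methoxymethyl member, -0.31 e.

Next come the four bonds that are forming and breaking. The transition state of the 4-pyridyl member has lengths of 1.52 Å for H8-C2 and 1.14 Å for H1-N3 and 1.26 Å for H8-C8 and 1.38 Å for O1-H1 at the transition state of the 4-pyridyl member. In the methoxymethyl member you read lengths of 1.57 Å for H8-C2 and 1.13 Å for H1-N3 and 1.24 Å for H8-C8 and 1.41 Å for O1-H1 at the transition state of the methoxymethyl member. Which of these sets the two apart? H8-C2 at the transition state of the 4-pyridyl member, 1.52 Å, is shorter than that bond at the transition state of the methoxymethyl member, 1.57 Å. The two members are about the same in the H1-N3 distance, the H8-C8 distance, the O1-H1 distance, the charge on H8, the charge on C8, the charge on O1, the charge on H1 and the charge on C2, all at the transition state.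

How evenly do the bonds change within each member? At the transition state of the 4-pyridyl member, H8-C2 is less advanced than H1-N3, and at the transition state of the 4-pyridyl member, O1-H1 and H1-N3 are about equally far along. H8-C8 and H8-C2 are about equally far along at the transition state of the 4-pyridyl member. At the transition state of the methoxymethyl member, H8-C2 is less advanced than H1-N3, and O1-H1 and H1-N3 are about equally far along at the transition state of the methoxymethyl member. At the transition state of the methoxymethyl member, H8-C8 and H8-C2 are about equally far along. As for the position on the path, the transition state is central in both members.

Where does the step end? The reaction energy in electronic energy between the separate, relaxed molecules of the two sides at ωB97M-V/def2-TZVP//B3LYP-D3(BJ)/def2-SVP in the gas phase for the methoxymethyl member, -5.7 kcal/mol, is higher than that for the 4-pyridyl member, -7.2 kcal/mol.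

And how far does the effect hang on the level? The barrier in electronic energy above the separated molecules at B3LYP-D3(BJ)/def2-SVP in the gas phase for the methoxymethyl member, 14.9 kcal/mol, is lower than that for the 4-pyridyl member, 18.3 kcal/mol.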